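Here is a forecaster's first thought on seeing these structures, class: the ring would be a poor partner. Let us look at what it saw: `C(=O)(c1n(C)nc([c:4]1[Cl:8])C(C)C)NCc1ccc(C(C)(C)C)cc1.[c:6]1(ccccc1)[O-:9]>>CC(C)(C)c1ccc(CNC(c2[c:4]([O:9][c:6]3ccccc3)c(nn2C)C(C)C)=O)cc1.[Cl-:8]`. As drawn, the step is an attack by an anionic nucleophile at a halogen-bearing aromatic carbon. You can read a good deal off the drawing. The substrate is built on a five-membered ring with two adjacent nitrogens. Cl8 stands on C4 of that ring. The phenoxide has O9 on C6. Two bonds change as drawn: C4-O9 forms and C4-Cl8 breaks.

How did the forecaster go on? The forecaster reasoned that C4 was the most electron-rich carbon of the ring. It reasoned that neither ring nitrogen could take up negative charge from an attack there. The forecaster thought the neighbouring carboxamide group should give the only real activation, and it judged that group a modest acceptor. What would that mean for the transition state? The forecaster pictured a single concerted displacement. Without strong help for the ring charge, the transition state should be fairly advanced. It expected a clearly stretched carbon-chlorine bond beside a forming carbon-oxygen bond.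

And the height of the barrier? The forecaster expected ion-dipole attraction from the large substrate to help the anion in the gas phase. It thought the amide hydrogen might make a weak contact with the phenoxide oxygen or the departing chloride. Both effects should lower the electronic energy of the transition state. Joining two molecules should cost free energy, however. The forecaster concluded that the difficulty of an unactivated ring, that help and that cost should give one firm figure for the barrier.

Now you can turn to the calculation. The origin of coordinates and energies is the neural network potential OrbMol v2. For everything that comes, note that energies are gas-phase free energy (1 atm, 298 K, Grimme's treatment of low modes), measured from the separated molecules. Wiberg bond orders and charges are those of GFN2-xTB.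

Take the bond that breaks. The reactant has C4-Cl8 measuring 1.72 Å at the path's reactant end. The saddle point has C4-Cl8 of length 1.85 Å in the transition state. The guess of 2.20 Å for C4-Cl8 is 0.35 Å longer than the calculated value.

What about the new bond? The optimised saddle point has a C4-O9 length of 1.75 Å in the transition state. The forecast of 1.80 Å for C4-O9 is 0.05 Å longer than the calculated value. The product, for comparison, has a C4-O9 separation of 1.37 Å at the end of the path.

Bond orders give you a second reading of the saddle point, with C4-O9 with a bond order of 0.49 at the transition state and C4-Cl8 with a bond order of 0.81. Look also at the bond from O9 into the benzene ring, which appears as C6-O9 with a bond order of 1.16. And the two partners as wholes? The substrate has taken up electron density at the transition state, and the phenoxide has given up electron density at the saddle point.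

What of the energy of the whole step? Here you have a reaction energy that comes to -13.9 kcal/mol between the isolated, relaxed molecules of the two sides. And how high is the climb? The calculation arrives at a barrier that comes to 19.5 kcal/mol. The blind guess of 24.0 kcal/mol for the barrier lies 4.5 kcal/mol over the calculated value. The path began from one starting conformer. The potential mimics ωB97M-V in def2-TZVPD. A fit to DFT on similar steps lowered the energy of the saddle point by three tenths of a kcal/mol. The drawing leaves out a hydrogen bond from a hydrogen on nitrogen of the substrate to O9, present at the start.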